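A synthetic chemist would start where the forecaster started: with the drawn structures and the bonds that change, and with no number from any calculation. The drawing is this: `c1coc(c1)CNC(=O)NNC(=O)[c:5]1[cH:3][c:6]([N+]([O-])=O)cn1C.[C:7](F)(F)F>>N(Cc1occc1)C(NNC([C:5]1N(C=[C:6]([N+]([O-])=O)[C@H:3]1[C:7](F)(F)F)C)=O)=O`. The step is an addition of a small carbon radical to a carbon of a five-membered aromatic ring.

The five-membered ring carries a methyl group on nitrogen, a nitro group on C6 and, on C5, a carbonyl that opens the long side chain. C3 bears a hydrogen and lies between C5 and C6. In the drawn product C3 carries that hydrogen and the trifluoromethyl group. C3-C7 forms there, and C3-C5 and C6-C3 drop to single bonds.

The forecaster reasoned that the unpaired electron would sit on C5, flanked by the ring nitrogen and the amide carbonyl. It judged that radical to be unusually well stabilised. The forecaster concluded that the addition should be clearly exothermic. It pictured the trifluoromethyl radical as reactive and strongly electron-seeking. The forecaster thought that an electron-rich ring of this kind would normally make the barrier almost vanish. It argued that the nitro group and the carboxamide would drain electron density from the ring and so weaken the favourable attraction to the radical. The forecaster expected a real barrier, somewhat above that of an electron-rich ring. It thought the stabilised radical would help to keep that barrier down. Attraction between the radical and this large polar substrate should lower the transition state slightly. The forecaster concluded that the transition state should be early, with C3-C7 much longer than a normal single bond.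

Now for the calculation. Counting starts at the isolated molecules, in gas-phase electronic energy. The neural network potential OrbMol v2 supplied the structures and energies.

The calculation gives this step a barrier of 2.2 kcal/mol. The blind forecast of 4.0 kcal/mol for the barrier ended up 1.8 kcal/mol too high. Beside that barrier stands a reaction energy of -25.1 kcal/mol between the separate, relaxed molecules of both sides. One initial conformer lies behind the barrier.

On to the geometry, beginning with the two ring bonds at the attacked carbon. The optimised structures have a C3-C5 distance of 1.37 Å at the path's start, C3-C5 measuring 1.40 Å at the saddle and C3-C5 measuring 1.51 Å in the path's last minimum. Beside these stand C6-C3 measuring 1.40 Å at the path's reactant end, C6-C3 measuring 1.42 Å in the transition structure and C6-C3 measuring 1.50 Å at the path's end.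

The new bond remains. The computation gives C3-C7 of length 1.54 Å in the path's last minimum. Next to that stands C3-C7 measuring 2.26 Å at the transition state. The guess of 2.32 Å for C3-C7 came out 0.06 Å too long. The potential was built to copy ωB97M-V in def2-TZVPD. One shift fitted to DFT on related steps raised the energy of the separated reactants by four tenths of a kcal/mol.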